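`[CH:7]#[N+:9][O-:6].CC(C)(C)C(=O)[CH:2]=[CH2:1]`

Notes to self on the ring of five reacting atoms: C7, N9 and O6 from `[CH:7]#[N+:9][O-:6]`, plus C2 and C1 from the vinyl end of `CC(C)(C)C(=O)[CH:2]=[CH2:1]`. The whole reaction is `[CH:7]#[N+:9][O-:6].CC(C)(C)C(=O)[CH:2]=[CH2:1]>>CC(C)(C)C(=O)[C@@H:2]1[CH:7]=[N:9][O:6][CH2:1]1`, and the transition state has the carbonyl group s-cis to the reacting C2-C1 double bond.

Reading the drawn structures. In the three-atom partner, C7 carries a hydrogen and is triply bonded to N9, which has the formal plus charge; O6 has the formal minus charge. In the enone, C1 is the terminal methylene carbon and C2 is the carbon next to the carbonyl group, which in turn holds the tert-butyl group. Two bonds form: C7-C2 is a new bond, and O6-C1 is a new bond. That closes the ring. In the product `CC(C)(C)C(=O)[C@@H:2]1[CH:7]=[N:9][O:6][CH2:1]1` the acyl group stands on C2, C1 is a ring methylene bonded to O6, and both formal charges are gone. C7-N9 drops to a double bond. C2-C1 drops to a single bond. N9-O6 is drawn single on both sides, so I leave it alone.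

Questions to carry along the path. Where in the course of the bond changes does the transition state lie? How far has each new bond come there? Do the changes come in one go or in separate phases? How high is the climb?

Conventions, once: bond orders are Wiberg bond orders in the IAO basis; and the level is B3LYP-D3(BJ)/def2-SVP in the gas phase and the energies are given in electronic energy, unless something else is named; a barrier is counted from the complex of the two partners.

Start on the reactant side of the summit and look at the two gaps across the ring, carbon to carbon and oxygen to carbon. In the calculation, at 23% of the stretch of the path in which the bonds change the electronic energy at B3LYP-D3(BJ)/def2-SVP in the gas phase is 15.1 kcal/mol above the complex of the two partners, with C7-C2 at 2.43 Å (bond order 0.14), O6-C1 at 2.35 Å (0.15).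

Next thing to locate is the summit itself. On the computed path the transition state comes at 38% of the stretch of the path in which the bonds change, and judged by how far the bond changes have come, the transition state is early. For the two new bonds against each other, C7-C2 and O6-C1 are about equally far along at the transition state. Midpoints, for reference: C7-C2 is half changed at 52% of the stretch of the path in which the bonds change, and O6-C1 is half changed at 55% of that stretch. As for the overall course, along the path the bonds change in one stage.

Now the height. The path's own summit corresponds to a barrier of 17.1 kcal/mol in electronic energy above the complex of the two partners at B3LYP-D3(BJ)/def2-SVP in the gas phase. A single-point energy on the same geometry gives a barrier of 19.2 kcal/mol in electronic energy above the complex of the two partners at ωB97M-V/def2-TZVP//B3LYP-D3(BJ)/def2-SVP in the gas phase.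

Last, go to the product end and check the same two distances in the closed ring, along with where the energy stands relative to the starting complex. The optimised path shows that at 99% of the stretch of the path in which the bonds change the electronic energy at B3LYP-D3(BJ)/def2-SVP in the gas phase is 26.1 kcal/mol below the complex of the two partners, with C7-C2 at 1.56 Å (bond order 0.95), O6-C1 at 1.61 Å (0.86).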